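How high is the barrier for this step, and how far does that number differ from level to level?

The bonds to be made and broken stand in the reaction as drawn, `CC(C)[S@:6](=[O:7])[S:3][CH2:9]C(C)(C)C>>CC(C)[S:6][OH:7].CC(C)(C)[CH:9]=[S:3]`: H9-O7 forms, H9-C9 breaks and S3-S6 breaks. Look at the reactant, `CC(C)[S@:6](=[O:7])[S:3][CH2:9]C(C)(C)C`. S6 carries an isopropyl group, O7 and S3, and S3 links S6 to C9. C9 in turn carries a tert-butyl group and H9. On the product side, the former H9 is bonded to O7 in `CC(C)[S:6][OH:7]`, and S3 stays bonded to C9 in `CC(C)(C)[CH:9]=[S:3]`. Reading the drawing further, C9-S3 rises to a double bond and S6-O7 drops to a single bond. As drawn, from left to right, this step is a syn elimination of a thiosulfinate over five centres, giving a thiocarbonyl compound and a sulfenic acid.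

Now to the calculation. The saddle point and the minima on both sides were optimised at B3LYP-D3(BJ)/def2-SVP, the geometry's own level, and every other level here is a single point on those geometries. At the saddle point the reacting atoms form a ring of five atoms: C9, H9, O7, S6 and S3. That leaves three open questions. What does each change of level do to the barrier? What is the barrier at each level? And how much energy lies between the two sides of the reaction at each level? For what comes next, the level is B3LYP-D3(BJ)/def2-SVP in the gas phase, the energies are given in electronic energy and a barrier is counted from the reactant at its lowest located minimum, unless something else is named.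

Take the changes of level in turn, beginning with the dispersion term: at B3LYP-D3(BJ)/def2-SVP, in electronic energy, the D3(BJ) dispersion term moves the barrier, counted from the reactant at its lowest located minimum, by 0.3 kcal/mol: the two values count as about the same. Next comes a level with another basis set: with B3LYP-D3(BJ)/def2-SVP as the reference, B3LYP/6-31G(d)//B3LYP-D3(BJ)/def2-SVP gives a barrier, counted from the reactant at its lowest located minimum, that is 3.3 kcal/mol higher, in electronic energy in the gas phase (this shift includes the effect of dropping the dispersion correction). Then comes another functional on that basis set: with B3LYP-D3(BJ)/def2-SVP as the reference, M06-2X/6-31G(d)//B3LYP-D3(BJ)/def2-SVP gives a barrier, counted from the reactant at its lowest located minimum, that is 4.0 kcal/mol higher, in electronic energy in the gas phase. The remaining level has a functional and a basis set of its own: with B3LYP-D3(BJ)/def2-SVP as the reference, ωB97X-D/6-311+G(d,p)//B3LYP-D3(BJ)/def2-SVP gives a barrier, counted from the reactant at its lowest located minimum, that is 5.2 kcal/mol higher, in electronic energy in the gas phase.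

What, then, are the barriers themselves? The calculation gives a 17.6 kcal/mol barrier at B3LYP-D3(BJ)/def2-SVP in the gas phase, in electronic energy, above the reactant at its lowest located minimum. The same basis set with the dispersion term taken away yields a 17.3 kcal/mol barrier at B3LYP/def2-SVP//B3LYP-D3(BJ)/def2-SVP in the gas phase, in electronic energy, above the reactant at its lowest located minimum. The single point with the other basis set comes out as a 20.9 kcal/mol barrier at B3LYP/6-31G(d)//B3LYP-D3(BJ)/def2-SVP in the gas phase, in electronic energy, above the reactant at its lowest located minimum. Changing the functional on that basis set brings a 21.6 kcal/mol barrier at M06-2X/6-31G(d)//B3LYP-D3(BJ)/def2-SVP in the gas phase, in electronic energy, above the reactant at its lowest located minimum. The remaining single point arrives at a 22.8 kcal/mol barrier at ωB97X-D/6-311+G(d,p)//B3LYP-D3(BJ)/def2-SVP in the gas phase, in electronic energy, above the reactant at its lowest located minimum.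

Now the reaction energies, in the same order of levels. The geometry's own level has a 19.4 kcal/mol reaction energy at B3LYP-D3(BJ)/def2-SVP in the gas phase, in electronic energy, between the separate, relaxed molecules of the two sides. With the dispersion term taken away, the entry is a 10.5 kcal/mol reaction energy at B3LYP/def2-SVP//B3LYP-D3(BJ)/def2-SVP in the gas phase, in electronic energy, between the separate, relaxed molecules of the two sides. The other basis set brings an 11.6 kcal/mol reaction energy at B3LYP/6-31G(d)//B3LYP-D3(BJ)/def2-SVP in the gas phase, in electronic energy, between the separate, relaxed molecules of the two sides. The next single point yields a 15.6 kcal/mol reaction energy at M06-2X/6-31G(d)//B3LYP-D3(BJ)/def2-SVP in the gas phase, in electronic energy, between the separate, relaxed molecules of the two sides. The remaining one comes out as a 12.8 kcal/mol reaction energy at ωB97X-D/6-311+G(d,p)//B3LYP-D3(BJ)/def2-SVP in the gas phase, in electronic energy, between the separate, relaxed molecules of the two sides. Outside that comparison, ωB97M-V/def2-TZVP, which benchmarks usually find more accurate, gives this step a barrier of 27.8 kcal/mol and a reaction energy of +21.6 kcal/mol on the same geometries.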